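`COC/[CH:9]=[CH:2]/[CH:3]=[CH:6]/C.FC(F)[CH:5]=[O:4]`

Start with the ends of the diene. C9 carries a methoxymethyl group and C6 carries a methyl group, while the inner carbons C2 and C3 bear hydrogens and no substituent. The partner is an aldehyde: its carbonyl carbon C5 bears a difluoromethyl group, and O4 is its oxygen. Written out with atom labels, the step is `COC/[CH:9]=[CH:2]/[CH:3]=[CH:6]/C.FC(F)[CH:5]=[O:4]>>COC[C@@H:9]1[CH:2]=[CH:3][C@H:6](C)[O:4][C@@H:5]1C(F)F`. The step drawn here, read from left to right, is a hetero-Diels-Alder reaction of a diene with a heterodienophile.

Reading the drawing, C9-C5 forms and C6-O4 forms, so the open chain and the aldehyde close into a six-membered ring with one oxygen in it. C5-O4 drops to a single bond, C9-C2 and C3-C6 drop to single bonds, and C2-C3 rises to a double bond. The product keeps all three substituents: methoxymethyl on C9, difluoromethyl on C5 and methyl on C6, with O4 linking C5 and C6.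

Anyone planning this reaction has two plain questions. How high is the barrier? And how far does that number differ from one level of theory to the next?

The calculation locates an endo saddle point, with the difluoromethyl group as the reference for endo, in which the reacting atoms form a ring of six atoms. This saddle point and the minima on both sides were optimised at B3LYP-D3(BJ)/def2-SVP in gas phase, and each further level is a single point on those structures. What follows is electronic energy at B3LYP-D3(BJ)/def2-SVP in the gas phase, with each barrier counted from the separated molecules, wherever nothing else is named. The step has a barrier of 9.0 kcal/mol at B3LYP-D3(BJ)/def2-SVP in the gas phase, in electronic energy, above the separated molecules. Keeping the basis set and altering the functional gives a barrier of 18.3 kcal/mol at B3LYP/def2-SVP//B3LYP-D3(BJ)/def2-SVP in the gas phase, in electronic energy, above the separated molecules. A different basis set brings a barrier of 9.1 kcal/mol at B3LYP-D3(BJ)/6-31G(d)//B3LYP-D3(BJ)/def2-SVP in the gas phase, in electronic energy, above the separated molecules. A different functional and a different basis set at once give a barrier of 18.5 kcal/mol at ωB97X-D/def2-TZVP//B3LYP-D3(BJ)/def2-SVP in the gas phase, in electronic energy, above the separated molecules.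

What about the product side? The step comes with a reaction energy of -33.2 kcal/mol at B3LYP-D3(BJ)/def2-SVP in the gas phase, in electronic energy, between the separate, relaxed molecules of the two sides. The next single point has a reaction energy of -25.0 kcal/mol at B3LYP/def2-SVP//B3LYP-D3(BJ)/def2-SVP in the gas phase, in electronic energy, between the separate, relaxed molecules of the two sides. After it stands a reaction energy of -32.9 kcal/mol at B3LYP-D3(BJ)/6-31G(d)//B3LYP-D3(BJ)/def2-SVP in the gas phase, in electronic energy, between the separate, relaxed molecules of the two sides. The last entry is a reaction energy of -31.6 kcal/mol at ωB97X-D/def2-TZVP//B3LYP-D3(BJ)/def2-SVP in the gas phase, in electronic energy, between the separate, relaxed molecules of the two sides.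

How far does each single-point barrier stand from the barrier at the level of the geometry? Going from B3LYP-D3(BJ)/def2-SVP to B3LYP/def2-SVP//B3LYP-D3(BJ)/def2-SVP, in electronic energy in the gas phase, raises the barrier, counted from the separated molecules, by 9.3 kcal/mol. Next, going from B3LYP-D3(BJ)/def2-SVP to B3LYP-D3(BJ)/6-31G(d)//B3LYP-D3(BJ)/def2-SVP, in electronic energy in the gas phase, moves the barrier, counted from the separated molecules, by 0.1 kcal/mol: the two values count as about the same. Finally, going from B3LYP-D3(BJ)/def2-SVP to ωB97X-D/def2-TZVP//B3LYP-D3(BJ)/def2-SVP, in electronic energy in the gas phase, raises the barrier, counted from the separated molecules, by 9.5 kcal/mol.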